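`CC[CH:4]=[N+:8]=[N-:2].CC(C)N(C)[C:9]#[N:7]`

Bonds to make: C4-C9 and N2-N7, both new, in `CC[CH:4]=[N+:8]=[N-:2].CC(C)N(C)[C:9]#[N:7]>>CC[C@@H:4]1[N:8]=[N:2][N:7]=[C:9]1N(C)C(C)C`. Nothing drawn on the left is cut outright. C4-N8 drops to a single bond. C9-N7 is drawn triple on the left and double on the right. Follow the atoms round: C4 is joined to N8, N8 to N2, N2 to N7, N7 to C9, and C9 back to C4, so a ring of five atoms closes. C4 carries the ethyl group and one hydrogen on both sides of the arrow, and C9 carries the amino nitrogen with its methyl and isopropyl groups on both sides.

The step drawn here, read from left to right, is a 1,3-dipolar cycloaddition of a diazo compound to a cyano group.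

What is open: how high is the saddle point? Counted from where? And how far does the figure move when the same structures are scored at another level?

Unless something else is named, barriers are counted from the separated molecules and given in electronic energy, in the gas phase, at ωB97M-V/def2-TZVP//B3LYP-D3(BJ)/def2-SVP. For this saddle point the calculation gives a barrier of 19.3 kcal/mol at ωB97M-V/def2-TZVP//B3LYP-D3(BJ)/def2-SVP in the gas phase, in electronic energy, above the separated molecules. The reactant end of the path is a second place to start counting: the complex of the two partners. Starting there, the same saddle point carries a barrier of 24.6 kcal/mol at ωB97M-V/def2-TZVP//B3LYP-D3(BJ)/def2-SVP in the gas phase, in electronic energy, above the complex of the two partners.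

How far apart do the two zeros lie at the level of the geometry? Counted from the complex of the two partners the barrier in electronic energy at B3LYP-D3(BJ)/def2-SVP in the gas phase is 7.3 kcal/mol higher than counted from the separated molecules. The depth of the complex is no sharp number here: in a double-zeta basis close partners borrow each other's basis functions, and that lowers both the complex and the transition state by a few kcal/mol against the separated molecules.

Now the zero stays put at the separated molecules and the structures stay put too; only the level used for the energy changes. The barrier in electronic energy above the separated molecules in the gas phase, always with the saddle point and the minima on both sides as optimised at B3LYP-D3(BJ)/def2-SVP, comes to 16.1 kcal/mol at B3LYP-D3(BJ)/def2-SVP, 19.8 kcal/mol at M06-2X/6-311+G(d,p), 21.7 kcal/mol at M06-2X/def2-TZVP, 21.8 kcal/mol at ωB97X-D/def2-TZVP and 19.3 kcal/mol at ωB97M-V/def2-TZVP. Each shift is taken against the level of the geometry. Going from B3LYP-D3(BJ)/def2-SVP to M06-2X/6-311+G(d,p)//B3LYP-D3(BJ)/def2-SVP, in electronic energy in the gas phase, raises the barrier, counted from the separated molecules, by 3.7 kcal/mol. Next in the same comparison, going from B3LYP-D3(BJ)/def2-SVP to M06-2X/def2-TZVP//B3LYP-D3(BJ)/def2-SVP, in electronic energy in the gas phase, raises the barrier, counted from the separated molecules, by 5.6 kcal/mol. Third, going from B3LYP-D3(BJ)/def2-SVP to ωB97X-D/def2-TZVP//B3LYP-D3(BJ)/def2-SVP, in electronic energy in the gas phase, raises the barrier, counted from the separated molecules, by 5.7 kcal/mol.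

Where does the step end up? At the ring drawn on the right. The step shows a -16.9 kcal/mol reaction energy at B3LYP-D3(BJ)/def2-SVP in the gas phase, in electronic energy, between the minima at the two ends of the path. It also shows a -21.3 kcal/mol reaction energy at ωB97M-V/def2-TZVP//B3LYP-D3(BJ)/def2-SVP in the gas phase, in electronic energy, between the minima at the two ends of the path.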